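Read the drawing first: `C1CC1[C:9]([CH:6]=[C:5]=[O:7])=[O:8].CO[C:10]#[CH:2]>>CO[c:10]1[c:5](=[O:7])[cH:6][c:9](C2CC2)[o:8][cH:2]1`. In the ketene partner, the cyclopropyl group sits on the carbonyl carbon C9, which holds O8. C9 is also joined to C6, which bears one hydrogen and is double-bonded to the ketene carbon C5, and C5 carries O7. In the alkyne, the methoxy group sits on C10, and the other alkyne carbon, C2, bears one hydrogen. Two bonds form, O8-C2 and C5-C10. The product ring has six members. C9-C6 gains double-bond character and O8-C9 drops to a single bond.

The step drawn here, read from left to right, is a [4+2] cycloaddition of an alpha-oxoketene with an alkyne to a 4H-pyran-4-one.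

The forecaster reasoned that C5 should be the electrophilic end of the four-atom unit O8, C9, C6, C5, with O8 as its nucleophilic end. It reasoned that the methoxy group would make C2 the nucleophilic end of the alkyne and C10 the electrophilic one. The forecaster concluded that the new bonds would pair like with like, so the transition state should gain less from polar stabilization than the other regiochemistry would. It expected the cyclopropyl group to act as a mild donor that would disturb the four-atom unit only slightly. It expected the transition state to feel some of the stabilization of the product. The forecaster reasoned that the barrier should stay somewhat above that of a perfectly matched addition. The forecaster reasoned that the reaction energy should be negative, since a triple bond and the cumulated ketene double bond would be consumed and two single bonds would form. It expected the ring oxygen of the product to donate into the ketone.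

Now the energies. What follows is electronic energy at ωB97M-V/def2-TZVP on geometries from B3LYP-D3(BJ)/def2-SVP in the gas phase wherever nothing else is named, with each barrier counted from the separated molecules. For the saddle point of this step, the calculation finds a barrier in electronic energy above the separated molecules at ωB97M-V/def2-TZVP//B3LYP-D3(BJ)/def2-SVP in the gas phase that comes to 25.9 kcal/mol. The blind forecast of 18.0 kcal/mol for the barrier in electronic energy above the separated molecules at ωB97M-V/def2-TZVP//B3LYP-D3(BJ)/def2-SVP in the gas phase was 7.9 kcal/mol too low.

Next, the same structures under other levels. Keeping the structures of the saddle point and of the minima on both sides as B3LYP-D3(BJ)/def2-SVP gave them, the barrier in electronic energy above the separated molecules in the gas phase is 17.4 kcal/mol at B3LYP-D3(BJ)/def2-SVP, 15.9 kcal/mol at B3LYP-D3(BJ)/6-31G(d), 26.6 kcal/mol at M06-2X/6-311+G(d,p), 17.5 kcal/mol at PBE0-D3(BJ)/def2-SVP and 25.9 kcal/mol at ωB97M-V/def2-TZVP. Each shift below is counted against the level that made the geometry. In electronic energy in the gas phase, the change from B3LYP-D3(BJ)/def2-SVP to B3LYP-D3(BJ)/6-31G(d)//B3LYP-D3(BJ)/def2-SVP lowers the barrier, counted from the separated molecules, by 1.5 kcal/mol. Likewise, in electronic energy in the gas phase, the change from B3LYP-D3(BJ)/def2-SVP to M06-2X/6-311+G(d,p)//B3LYP-D3(BJ)/def2-SVP raises the barrier, counted from the separated molecules, by 9.2 kcal/mol. Last, in electronic energy in the gas phase, the change from B3LYP-D3(BJ)/def2-SVP to PBE0-D3(BJ)/def2-SVP//B3LYP-D3(BJ)/def2-SVP moves the barrier, counted from the separated molecules, by 0.1 kcal/mol, which counts as about the same.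

Where does the step lead? The step delivers a reaction energy of -58.6 kcal/mol in electronic energy between the separate, relaxed molecules of the two sides at ωB97M-V/def2-TZVP//B3LYP-D3(BJ)/def2-SVP in the gas phase. The blind forecast of -65.0 kcal/mol for the reaction energy in electronic energy between the separate, relaxed molecules of the two sides at ωB97M-V/def2-TZVP//B3LYP-D3(BJ)/def2-SVP in the gas phase was 6.4 kcal/mol too low. The path has a reaction energy of -55.2 kcal/mol in electronic energy between the minima at the two ends of the path at ωB97M-V/def2-TZVP//B3LYP-D3(BJ)/def2-SVP in the gas phase. It also has a reaction energy of -59.7 kcal/mol in electronic energy between the minima at the two ends of the path at B3LYP-D3(BJ)/def2-SVP in the gas phase.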